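`C[C:4](=[O:8])[N-:6][N+:2]#[C:5]c1ccccc1F`

Which bonds have to be made and broken here? Look at C5-O8, N6-C4, C5-N2 and C4-O8 in `C[C:4](=[O:8])[N-:6][N+:2]#[C:5]c1ccccc1F>>C[c:4]1[o:8][c:5](-c2ccccc2F)[n:2][n:6]1`. As drawn, from left to right, this step is a ring closure of an N-acyl nitrile imine to a 1,3,4-oxadiazole. You can read the reactant, `C[C:4](=[O:8])[N-:6][N+:2]#[C:5]c1ccccc1F`, from the left. A methyl group sits on C4, and C4 carries a double bond to O8 and a single bond to N6. N6 bears a formal negative charge and is singly bonded to N2. N2 bears a formal positive charge and has a triple bond to C5. C5 carries the fluorophenyl group, whose fluorine stands on the ring carbon next to the one bonded to C5. So O8, C4, N6, N2 and C5 form an open chain of five atoms, with O8 at one end and C5 at the other.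

What has to happen to that chain? One new bond is needed: C5-O8 forms and joins the two ends. Is anything cut? No bond breaks as drawn; the other three bonds change order. C4-O8 drops to a single bond. N6-C4 rises to a double bond. C5-N2 gives up its triple bond and is drawn as a double bond in the product. The bond between the two nitrogens stays in place.

And what do you have at the end? The product, `C[c:4]1[n:6][n:2][c:5](-c2ccccc2F)[o:8]1`, is a neutral molecule with a new five-membered ring. O8 now bridges C4 and C5, C4 bears the methyl group, C5 bears the fluorophenyl group, and both nitrogens carry no substituent.

In this class one molecule passes through the saddle point; level, geometries and harmonic frequencies: B3LYP-D3(BJ)/def2-SVP, gas phase; both barriers count from the reactant at its lowest located minimum. The energy that vibrations keep at absolute zero, the zero-point energy, differs between starting point and saddle point: that difference is added. This reaction's barrier: 6.3 kcal/mol in electronic energy, 6.1 kcal/mol with zero-point energy; the correction is -0.2 kcal/mol. Four in five of 97 counted reactions of the class show a correction from -0.5 kcal/mol to -0.3 kcal/mol, median -0.4 kcal/mol. Among these reactions a correction of -0.4 kcal/mol brought the electronic barrier to the one with zero-point energy, within a margin of 0.1 kcal/mol, in at least four cases in five. For this reaction the median correction gives 5.9 kcal/mol, the computed barrier 6.1 kcal/mol: a gap of 0.2 kcal/mol, outside the margin.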